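Notes for later, groups first. As drawn: `C[N+:4](=[CH2:5])[CH2-:2].C/[CH:1]=[CH:6]\C1CCC1>>C[N:4]1[CH2:5][C@H:1](C)[C@H:6](C2CCC2)[CH2:2]1`. In the left partner, N4 carries a methyl group and the formal positive charge. It sits between two methylene ends: C5, drawn double to N4, and C2, drawn single to N4 and holding the formal negative charge. In the right partner, C1 bears a methyl group and C6 bears a cyclobutyl ring, and the two groups are drawn cis across the double bond between C1 and C6. As drawn, from left to right, this step is a 1,3-dipolar cycloaddition of an azomethine ylide to an alkene.

Now the bookkeeping from the drawing. Two bonds form: C5-C1 and C2-C6. C5-N4 drops to a single bond, and C1-C6 drops to a single bond. In the drawn product, `C[C@H:1]1[CH2:5][N:4](C)[CH2:2][C@H:6]1C1CCC1`, the nitrogen sits in a five-membered ring and neither formal charge remains. Going round that ring: C5 links N4 to C1, C1 is bonded to C6, and C2 links C6 back to N4. N4 keeps its methyl group, C1 keeps its methyl group and C6 keeps its cyclobutyl ring. C1 and C6 are the two stereocentres drawn in the ring. The cyclobutyl ring is a four-membered ring, and none of its bonds change. The calculation has the endo transition state, with the methyl group as the reference group.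

Ground rules for every number below. The level is B3LYP-D3(BJ)/def2-SVP in the gas phase, the energies are given in electronic energy and a barrier is counted from the complex of the two partners, unless something else is named. Bond orders are Wiberg bond orders in the IAO basis.

The atoms to keep an eye on are C5 and C1, and C2 and C6. Where does the transition state lie? The transition state comes at 37% of the stretch of the path in which the bonds change. Take C5-C1 and C2-C6: 37% of the way along the stretch of the path in which the bonds change, the electronic energy at B3LYP-D3(BJ)/def2-SVP in the gas phase lies 4.0 kcal/mol above the complex of the two partners; C5-C1 measures 2.46 Å (bond order 0.26), C2-C6 measures 2.50 Å (0.25).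

How high is the barrier? The climb comes out as a barrier of 4.0 kcal/mol at B3LYP-D3(BJ)/def2-SVP in the gas phase, in electronic energy, above the complex of the two partners. Beside it stands a barrier of 6.0 kcal/mol at ωB97M-V/def2-TZVP//B3LYP-D3(BJ)/def2-SVP in the gas phase, in electronic energy, above the complex of the two partners.

Is the transition state early or late? Early or late is judged here by the bond orders: on average the two forming bonds have come 25% of their way at the transition state (early under 40%, late over 60%), which makes it early; the place on the way, in per cent of the stretch, is a second measure. Along the path the bonds change in one stage.

Back to C5 and C1, and to C2 and C6, for the next look: 75% of the way along the stretch of the path in which the bonds change, the electronic energy at B3LYP-D3(BJ)/def2-SVP in the gas phase lies 16.3 kcal/mol below the complex of the two partners; C5-C1 measures 1.95 Å (bond order 0.77), C2-C6 measures 2.05 Å (0.74). Then the path goes on beyond the point at 75% of that stretch: the energy there is still 40.0 kcal/mol above the minimum at the product end of the path. The step has a reaction energy of -56.3 kcal/mol at B3LYP-D3(BJ)/def2-SVP in the gas phase, in electronic energy, between the minima at the two ends of the path.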